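`CO[C:3]1=[C:7](C)[CH2:5][S:2](=O)(=O)[CH2:4]1`

What does replacing the methoxy group on C3 by an ethoxycarbonyl group do to the loss of sulfur dioxide from this ring?

Both reactants, `CO[C:3]1=[C:7](C)[CH2:5][S:2](=O)(=O)[CH2:4]1` and `CCOC(=O)[C:3]1=[C:7](C)[CH2:5][S:2](=O)(=O)[CH2:4]1`, are five-membered rings with one sulfur atom. S2 is bonded to two methylene carbons, C4 and C5. C3 and C7 carry the ring double bond, C7 bears a methyl group, and C3 bears the group that varies. In the methoxy member the whole reaction is `CO[C:3]1=[C:7](C)[CH2:5][S:2](=O)(=O)[CH2:4]1>>CO[C:3]([C:7](C)=[CH2:5])=[CH2:4].O=[S:2]=O`. C5-S2 and C4-S2 break in this step. C5-C7 rises to a double bond, C3-C4 rises to a double bond, and C7-C3 drops to a single bond. The varied group therefore sits on C3, an atom of the new diene and a neighbour of C4, two bonds from S2.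

The forecaster reasoned that electron density from the two breaking bonds would flow into the growing diene. It expected the ester carbonyl to delocalize that density and to stabilize the transition state more than the reactant. The methoxy group was thought to push against the same flow as a pi donor. The forecaster concluded that the ethoxycarbonyl member would have the lower barrier and that a gap of definite size would separate the members.

What follows is electronic energy at ωB97M-V/def2-TZVP on geometries from B3LYP-D3(BJ)/def2-SVP in the gas phase wherever nothing else is named, with each barrier counted from the reactant at its lowest located minimum. On the order of the two members, the blind forecast that the ethoxycarbonyl member would have the lower barrier does not hold: the barrier in electronic energy above the reactant at its lowest located minimum at ωB97M-V/def2-TZVP//B3LYP-D3(BJ)/def2-SVP in the gas phase for the ethoxycarbonyl member, 36.1 kcal/mol, is higher than that for the methoxy member, 31.4 kcal/mol. For the size of the gap, the blind forecast of 1.5 kcal/mol for the gap by which the ethoxycarbonyl member would lie below the other, both barriers taken in electronic energy above the reactant at its lowest located minimum at ωB97M-V/def2-TZVP//B3LYP-D3(BJ)/def2-SVP in the gas phase, came out 6.2 kcal/mol too large. Stated from one member to the other, the barrier in electronic energy above the reactant at its lowest located minimum at ωB97M-V/def2-TZVP//B3LYP-D3(BJ)/def2-SVP in the gas phase of the ethoxycarbonyl member lies 4.7 kcal/mol above that of the methoxy member.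

Each member ends as sulfur dioxide and a diene, `C=C(C)C(=C)OC` from the methoxy member and `C=C(C)C(=C)C(=O)OCC` from the ethoxycarbonyl member. The reaction energy in electronic energy between the separate, relaxed molecules of the two sides at ωB97M-V/def2-TZVP//B3LYP-D3(BJ)/def2-SVP in the gas phase for the methoxy member, 14.5 kcal/mol, is lower than that for the ethoxycarbonyl member, 22.2 kcal/mol.

The transition states come next. The varied group stands on C3, and C4 is its neighbour. The next bond to ask about is C4-S2. C4-S2 at the transition state of the methoxy member, 2.08 Å, is shorter than that bond at the transition state of the ethoxycarbonyl member, 2.36 Å. C5 is bonded to C7, and the bond to ask about then is C5-S2. C5-S2 at the transition state of the ethoxycarbonyl member, 2.31 Å, is shorter than that bond at the transition state of the methoxy member, 2.36 Å. Now the two bonds within one member. C5-S2 at the transition state of the methoxy member, 2.36 Å, is longer than C4-S2, 2.08 Å, and C4-S2 at the transition state of the ethoxycarbonyl member, 2.36 Å, is longer than C5-S2, 2.31 Å.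

How far have these bonds come in their bond orders? Bond orders are Wiberg bond orders in the IAO basis, at B3LYP-D3(BJ)/def2-SVP. C5-S2 and C4-S2 are about equally far along at the transition state of the ethoxycarbonyl member. How evenly do the two bonds change across the pair? The synchronicity at the transition state of the methoxy member, 0.78, is smaller than that at the transition state of the ethoxycarbonyl member, 0.99. And where on the path do the saddle points stand? The transition state is central in both members. What share of the change have the two breaking bonds made by then? The mean share of their change in bond order that the two breaking bonds have made at the transition state of the methoxy member, 46%, is smaller than that at the transition state of the ethoxycarbonyl member, 58%.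

Does the mean share of bond-order change go along with the barrier here?

In this pair the lower barrier in electronic energy above the reactant at its lowest located minimum at ωB97M-V/def2-TZVP//B3LYP-D3(BJ)/def2-SVP in the gas phase goes with the smaller mean share of their change in bond order that the two breaking bonds have made at the transition state.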